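Here is today's problem. Take the rearrangement `C[C:4](O)(O)[CH:2](N)[CH2:5][OH:1]>>C[C:4](O)(O)[CH2:5][CH:2](N)[OH:1]`. What follows is electronic energy at B3LYP-D3(BJ)/def2-SVP in the gas phase wherever nothing else is named, with each barrier counted from the minimum at the reactant end of the path. How high is the barrier, and where along the path does the transition state lie?

Start with the drawn structures. In the reactant C2 carries the amino group and is bonded to both C4 and C5, while the hydroxyl oxygen O1 sits on C5. In the product C5 is bonded to C4, and O1 sits on C2. What has to happen, then? C4-C5 forms and C2-O1 forms, C4-C2 breaks and C5-O1 breaks. The carbon group and the hydroxyl group trade places across two neighbouring carbons, and the reacting atoms make a ring of four atoms at the transition state.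

Do the four changes come in separate stages? In the calculation, along the path the bonds change in one stage.

How stretched is that ring? The optimised saddle point has 2.16 Å for C4-C5 and 2.27 Å for C2-O1 and 2.35 Å for C4-C2 and 1.98 Å for C5-O1 at the transition state.

How far have the bonds come? A word on terms: by bond order is meant the Wiberg bond order in the IAO basis, by charge the IAO charge. For the breaking pair, C4-C2 has made 78% of its change in bond order at the transition state and C5-O1 has made 67% of its change in bond order. For the forming pair, C4-C5 has made 35% of its change in bond order and C2-O1 has made 19% of its change in bond order. Where does that place the saddle point? Computed over the ring, the four forming and breaking bonds have made 50% of their change in bond order on average, and the saddle point is central.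

What does the climb cost you? The calculation gives a 99.5 kcal/mol barrier in electronic energy above the minimum at the reactant end of the path at B3LYP-D3(BJ)/def2-SVP in the gas phase.

In short: a barrier of 99.5 kcal/mol in electronic energy above the minimum at the reactant end of the path at B3LYP-D3(BJ)/def2-SVP in the gas phase; a central transition state.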